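Look at the drawn structures with me: `[nH]1c2c(cc(cc2)-c2cc(ccc2)Cl)[c:6]([CH3:3])c1S.c1cc2C([N:1]([O:8])C(=O)c2cc1)=O>>c1c2c([nH]c([c:6]2[CH2:3])S)ccc1-c1cccc(Cl)c1.[N:1]1(C(c2c(cccc2)C1=O)=O)[OH:8]`. In the substrate, the methyl carbon C3 stands on the ring carbon C6, and H3 is one of its hydrogens. In the phthalimide oxyl, N1 sits between two carbonyl groups and carries O8. Which bonds must change? H3-O8 forms and C3-H3 breaks. This is a hydrogen atom transfer to the phthalimide N-oxyl radical.

What would you predict from the structures alone? The forecaster was given the structures, the changing bonds, the method and the questions, but no number. The forecaster reasoned that a radical on C3 should spread into the indole ring, with help from the ring nitrogen and the thiol sulfur. It concluded that the C3-H3 bond should be weaker than in a simple toluene-type methyl group. The forecaster expected the step to be slightly downhill. It reasoned that the electron-poor oxyl and the electron-rich ring should gain charge-transfer help at the saddle point. What about the cost? The forecaster assumed that the two partners would stack and that lining up carbon, hydrogen and oxygen would give up part of that stacking at some cost in electronic energy. It thought that the loss of zero-point energy in the stretching mode would lower the barrier. It expected a small entropy change. The forecaster inferred one free energy barrier from these points.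

And the lengths? The forecaster reasoned that a near-thermoneutral step would have a nearly central hydrogen. It expected H3-O8 to be shorter than C3-H3 because a bond to oxygen should be naturally shorter than one to carbon. It thought that the slight downhill tilt would make the transition state a little early.

Now to the calculation. Barriers count from the complex of both partners, as gas-phase free energy (1 atm, 298 K, Grimme's treatment of low modes). Both energies and geometries stem from OrbMol v2, a neural network potential. The potential imitates ωB97M-V/def2-TZVPD. The electronic energies were corrected by a small network taught on like steps at the potential's target DFT level.

What does the step come to overall? It carries a 4.4 kcal/mol reaction energy, between the two end minima, with the products still together as one complex. At this level and between these minima the step is uphill, so the guess that it would be slightly downhill does not hold. How high is the climb? The computation shows a barrier of 16.5 kcal/mol. The blind forecast of 9.5 kcal/mol for the barrier lies 7.0 kcal/mol under the calculated value. The barrier starts from one arrangement and conformer of the partners, and a lower one may exist.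

Now the bonds. On the carbon side, the computed structures have C3-C6 measuring 1.49 Å in the path's first minimum, C3-C6 measuring 1.43 Å at the saddle point and C3-C6 measuring 1.38 Å at the path's end. Around the oxyl nitrogen, you find an N1-O8 length of 1.25 Å at the reactant end, N1-O8 measuring 1.32 Å in the transition state and N1-O8 measuring 1.36 Å at the product end of the path.

What of the bond that breaks? The reactant side gives you C3-H3 measuring 1.09 Å in the path's first minimum, and next comes C3-H3 measuring 1.29 Å at the saddle point. The guess of 1.28 Å for C3-H3 is 0.01 Å shorter than the calculated value.

And the bond that forms? For the product you have H3-O8 at 0.98 Å at the product end of the path, set beside H3-O8 measuring 1.28 Å in the transition state. The guess of 1.23 Å for H3-O8 is 0.05 Å shorter than the calculated value. The thermal terms were taken from the potential without the correction.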